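To make and break in `COC(=O)C[C:7]#[N+:1][CH-:4]/[CH:6]=[N:2]/C>>COC(=O)C[c:7]1[n:2](C)[cH:6][cH:4][n:1]1`: C7-N2 has to form, and no bond has to break outright.

As drawn, from left to right, this step is a ring closure of a C-imidoyl nitrile ylide to an imidazole.

The reactant is an open chain with formal charges on neighbouring atoms: N1 carries the positive charge, C4 the negative one. C7 is triple-bonded to N1 and bears a methylene carrying the methyl ester group. N1 is also bonded to C4, a carbon with one hydrogen. C4 is singly bonded to C6, which has one hydrogen too and is double-bonded to N2. N2 bears a methyl group. The chain runs C7, N1, C4, C6, N2, and its two ends, C7 and N2, are the atoms that meet. The product has a five-membered ring, closed by the new bond C7-N2, and neither formal charge remains. Written with alternating bonds, the ring shows that C4-C6 rises to a double bond and C6-N2 drops to a single bond, while C7-N1 is a double bond in place of the triple bond. N2 now has its methyl group and two ring bonds, C7 its methylene and two ring bonds.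

The geometries come from B3LYP-D3(BJ)/def2-SVP; the barriers, electronic energies in the gas phase, count from the reactant at its lowest located minimum. At B3LYP-D3(BJ)/def2-SVP this step's barrier is 1.1 kcal/mol, at B3LYP-D3(BJ)/def2-TZVP 1.8 kcal/mol: a move by +0.7 kcal/mol. Over 77 steps of the class, computed alike, that change has a median of +0.3 kcal/mol; its middle eight tenths run from -0.1 kcal/mol to +0.8 kcal/mol: this step lies inside that span. A small median move, +0.3 kcal/mol: the allowance is what to mind; for a next step of this class computed alike, add the class's median to its barrier at B3LYP-D3(BJ)/def2-SVP and allow 0.5 kcal/mol either way for the barrier at B3LYP-D3(BJ)/def2-TZVP: eight of ten or more of the counted steps lay inside. Left as it stands, this step's 1.1 kcal/mol at B3LYP-D3(BJ)/def2-SVP lies 0.7 kcal/mol from its barrier at B3LYP-D3(BJ)/def2-TZVP; the sum with the median is 1.4 kcal/mol, 0.4 kcal/mol the distance left: within the allowance. This step is itself among the 77 steps counted.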